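`C1CC(/[C:3]([CH3:7])=[CH:2]/[CH:6]=[O:1])C1`

Question: which bonds does this step change, and what correction does its reaction energy carry?

The methyl carbon C7, which holds H7, sits on C3 next to a cyclobutyl ring, and the carbonyl oxygen O1 belongs to an aldehyde group, whose carbon C6 bears one hydrogen. The reaction as drawn is `C1CC(/[C:3]([CH3:7])=[CH:2]/[CH:6]=[O:1])C1>>C1CC([C:3](=[CH2:7])/[CH:2]=[CH:6]\[OH:1])C1`. As drawn, from left to right, this step is a [1,5] sigmatropic shift of hydrogen from a methyl group, cis to the carbonyl group, to the oxygen of an enone or enal, giving a dienol.

The left side, `[CH3:7]/[C:3](=[CH:2]\[CH:6]=[O:1])C1CCC1`, is an enal, with the carbon-carbon double bond between C3 and C2 and with C6 as the aldehyde carbon. The right side, `[CH2:7]=[C:3](/[CH:2]=[CH:6]\[OH:1])C1CCC1`, is a dienol, with a methylene end at C7 and a hydroxy group at O1. H7-O1 forms and H7-C7 breaks. In the drawing, C7-C3 rises to a double bond and C2-C6 rises to a double bond, while C3-C2 drops to a single bond and C6-O1 drops to a single bond. The new double bond between C2 and C6 is drawn with C3 and O1 cis.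

Both reaction energies are taken between the reactant and the product, each at its lowest located minimum, the reactant side's energy being taken off the product side's; the class is one in which one molecule becomes another; the geometries, the harmonic frequencies and the energies all come from one level, B3LYP-D3(BJ)/def2-SVP in the gas phase; free energies are for ideal gases at 298.15 K, each species at 1 atm. A correction of +1.5 kcal/mol leads from this step's reaction energy of 11.0 kcal/mol in electronic energy to 12.5 kcal/mol in free energy. By itself the entropy term is +1.0 kcal/mol: no molecule is gained or lost, so little free motion is traded for vibration or back; zero-point energy and thermal enthalpy make up the other +0.5 kcal/mol of the correction. Taking every class together, over 14,077 computed steps in which one molecule becomes another, none larger than 26 non-hydrogen atoms, the median correction is 0.0 kcal/mol, four in five from -1.7 kcal/mol to +2.8 kcal/mol; for a step whose class is not counted, that gives: the electronic reaction energy as it stands, margin 2.8 kcal/mol. The 153 steps counted for this class have their median correction at +1.3 kcal/mol, and four in five of the corrections lie between +0.9 kcal/mol and +1.9 kcal/mol; this step's own correction lies inside that range. For a further step of the class: add 1.3 kcal/mol to its electronic reaction energy to obtain the one in free energy; margin 0.6 kcal/mol, that range's farthest reach from its median; both margins are on the correction between the two kinds of energy, neither on the level's own error. Worked on this step, the rule by the count of molecules keeps 11.0 kcal/mol; computed: 12.5 kcal/mol; 1.5 kcal/mol apart, inside the count's margin of 2.8 kcal/mol. With the class known, 11.0 kcal/mol plus 1.3 kcal/mol comes to 12.3 kcal/mol, which leaves 0.2 kcal/mol to the computed 12.5 kcal/mol, inside the class's margin of 0.6 kcal/mol; here the class's rule comes nearer.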